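Look at this molecule: `COc1cc(C(=O)c2c[n:8][n:3](-[c:2]3[c:1]([Cl:9])ccc[cH:4]3)[c:7]2[NH2:6])cc(OC)c1OC`. Put your finger on the benzene ring at the far end, the one carrying the methoxy groups. Move along the ketone that ties this ring to the pyrazole, then around the pyrazole to its nitrogen N3. There a single bond, N3-C2, joins the pyrazole to a chlorophenyl ring. What moves? The rings turn about that bond, and nothing else in the drawing takes part. No bond forms or breaks: this is a biaryl-type turn through the plane. Which atoms stand guard? Of the four atoms beside the axis, C7 bears an amino group, N8 is bare, C1 bears a chlorine and C4 bears a hydrogen. And who meets whom on the way through? Going through the plane brings C7 past C4 and N8 past C1. Behind both geometries and energies stands the neural network potential OrbMol v2.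

A forecaster studied this drawing and reasoned forward from it. The forecaster judged that the rings began well twisted, mistakenly holding that the chlorine and the amino group could not avoid each other in a flat arrangement (they lie on opposite edges when chlorine faces N8), and added that the twist also let H6 lean weakly toward the chlorine or the ring face. The amino group seemed held by an internal hydrogen bond to the ketone oxygen, so it could not rotate freely out of the way, and flattening appeared to promise only a modest gain in conjugation. The forecaster took this flat form as the easier way through, with chlorine facing N8 instead of the amino group. Penalties still remained, for chlorine met the lone pair on N8, and H4 pressed against the amino group, which could only pyramidalize a little and splay its bonds outward. Each contact was given a price in energy, part of the total was credited back for regained conjugation and relaxed angles, and the sum came out as a low barrier.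

Now turn to the calculation. What does the energy say? The scale is gas-phase electronic energy, from the starting form. Crossing the top costs this molecule a 13.8 kcal/mol barrier. The barrier comes from a single initial conformer. Set that beside the forecast: for the barrier the forecast was 5.5 kcal/mol, 8.3 kcal/mol too low. And the finish? End minus start comes to 0.1 kcal/mol, and the two count as level. The potential approximates ωB97M-V in def2-TZVPD.

Next, follow the geometry along the path. How far do the rings turn? At the top the twist about N3-C2 comes to 9°; it is about 65° at the outset and about 70° at the finish. What became of the forecast's opening twist? The guess for the twist at the start, 60°, lay about 5° too narrow. The torsion C7-N3-C2-C1 measures 170° at the top. What happens at the moving bond itself? At the top N3-C2 comes to 1.43 Å; it is 1.42 Å at the outset and 1.42 Å at the finish. The angle N3-C2-C4 is 119° at the outset, 120° at the top and 119° at the finish.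

The forecast priced both edges of the molecule, and here you can read each as a distance. Which atoms meet? At the top, where C7 meets C4, H6···H4 is down to 1.77 Å. On the edge where N8 faces C1, the closest contact at the top is N8···Cl9 at 2.81 Å. Only this passage was computed, not the one that brings C7 past C1.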